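Which bonds have to be made and broken in the step `C/[CH:9]=[CH:8]/C(=[OH+])/[CH:3]=[CH:2]/C(F)(F)F>>C[C@H:9]1[CH+:8]C(O)=[CH:3][C@@H:2]1C(F)(F)F`, and what barrier does the calculation give for it?

The step drawn here, read from left to right, is a Nazarov cyclisation.

C9-C2 forms, C9-C8 drops to a single bond and C3-C2 drops to a single bond, all in the same step; no bond between the labelled atoms breaks outright.

The reactant is an open-chain cation with seven carbons in a row. Its central carbon, bonded to C8 and C3, carries a double bond to an oxygen, and that oxygen bears one hydrogen and the positive formal charge. On one side of the central carbon stands a double bond between C8 and C9, and on the other side a double bond between C3 and C2. C8 and C3 each bear one hydrogen. C9 bears one hydrogen and a methyl group, and C2 bears one hydrogen and a trifluoromethyl group. C9, C8, the central carbon, C3 and C2 make a run of five carbons with C9 and C2 at its ends, so joining those ends closes a ring.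

The product is a five-membered carbon ring closed by the new C9-C2 bond. C9 keeps its methyl group and C2 its trifluoromethyl group, and each is now a stereocentre as drawn. C8 now bears the positive formal charge. The oxygen is a neutral hydroxyl group on the central carbon, which now has its double bond to C3.

Electronic energies in the gas phase, barriers from the reactant at its lowest located minimum; both levels on geometries from B3LYP-D3(BJ)/def2-SVP.

25.9 kcal/mol at B3LYP/def2-SVP, 23.6 kcal/mol at B3LYP-D3(BJ)/def2-SVP: this step's barrier moves by -2.3 kcal/mol between the two.

For that change the class's median is -1.5 kcal/mol over 130 steps computed alike; eight of ten lie between -2.3 kcal/mol and -0.6 kcal/mol; this step lies at the lower edge of that span.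

What to allow for on a next step of this class computed alike: 0.9 kcal/mol around the barrier at B3LYP/def2-SVP with the class's median added, as in eight of ten or more of these steps.

For this step the sum is 24.4 kcal/mol and the barrier at B3LYP-D3(BJ)/def2-SVP 23.6 kcal/mol: 0.8 kcal/mol apart, within the allowance; without the median added the miss is 2.3 kcal/mol; this step is one of the 130 steps counted.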